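`O=c1o[cH:1][cH:2][cH:9][cH:7]1.C/[CH:4]=[CH:5]\CO>>C[C@@H:4]1[C@H:1]2OC(=O)[C@H:7]([CH:9]=[CH:2]2)[C@@H:5]1CO`

`O=c1o[cH:1][cH:2][cH:9][cH:7]1.CC/[CH:5]=[CH:4]\C>>CC[C@@H:5]1[C@H:7]2C(=O)O[C@H:1]([CH:2]=[CH:9]2)[C@@H:4]1C`

The two reactions shown share their class: either one, taken from left to right as drawn, is a Diels-Alder reaction of a 2-pyrone with an alkene.

One change separates the two drawings: the hydroxymethyl member has a hydroxymethyl group on C5 where the ethyl member has an ethyl group. Left-hand side, for both members: the pyrone and an open-chain alkene with its double bond between C4 and C5. In the pyrone, C1 is bonded to the ring oxygen, C7 to the carbonyl carbon, and C2 and C9 link the two. C4 carries a methyl group. Right-hand side, for both members: one bicyclic lactone. Two bonds form, C7-C5 and C1-C4, and they close a six-membered carbocycle of C1, C2, C9, C7, C5 and C4. The ring oxygen and the carbonyl carbon now bridge C1 and C7. No bond is lost outright. C5-C4 drops to a single bond, C2-C1 and C7-C9 each drop to a single bond, and C9-C2 rises to a double bond. The changed group sits directly on an atom whose bonds change. On the left, C5 is an alkene carbon; on the right, it is a ring carbon bonded to C4 and C7. In each member the group's attached carbon is bonded to C5. That carbon bears the hydroxyl oxygen in the hydroxymethyl member and the terminal methyl carbon in the ethyl member.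

Lower means further towards the negative; at 1.0 kcal/mol or less apart, two reaction energies are too close to call; in the solvent model no structure is relaxed again: reactants and products stand as optimised in the gas phase; a reaction energy is, for both members, the difference between the separate, relaxed molecules of the two sides, left-hand side subtracted from right-hand side; what is compared throughout is the electronic reaction energy at B3LYP-D3(BJ)/def2-SVP.

In the gas phase the reaction energy of the hydroxymethyl member is -25.9 kcal/mol and that of the ethyl member -24.4 kcal/mol: a difference of 1.5 kcal/mol, and the hydroxymethyl member lies lower.

The hydroxymethyl member has a reaction energy of -26.1 kcal/mol in a conductor-like polarizable continuum model of acetonitrile, the ethyl member one of -24.0 kcal/mol; the hydroxymethyl member's reaction energy is the lower of the two, by 2.1 kcal/mol.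

The difference, the ethyl member's reaction energy less the hydroxymethyl member's, is itself a reaction energy: that of a formal exchange, the ethyl member's reaction run forwards and the hydroxymethyl member's run backwards.

Between the gas phase and the conductor-like model of acetonitrile the shifts in reaction energy are -0.2 kcal/mol for the hydroxymethyl member, +0.4 kcal/mol for the ethyl member; with its sign, the difference is +1.5 kcal/mol before and +2.1 kcal/mol after the change, 0.6 kcal/mol apart.

Within the class (178 counted pairs from 125 reactions), signs aside, the median is 1.0 kcal/mol for a reaction energy's shift and 0.4 kcal/mol for a difference's change, and 0.8 kcal/mol bounds the change in eight pairs out of ten; a lower member is named in the gas phase in 124 pairs; in the conductor-like model of acetonitrile that member stays lower in 115, gives way in none, and the call is too close in 9; this pair is part of that count.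

Given a further pair from this class, estimate the difference in the conductor-like model of acetonitrile by the one in the gas phase; eight times out of ten the two lie within 0.8 kcal/mol; the ranking is kept in 115 of 124 ranked pairs; one reaction energy alone shifts by 1.0 kcal/mol in the median, at least double the 0.4 kcal/mol of a difference; what is measured is the change of medium, not the error of the continuum model.

Held against that rule, this pair's difference changes by 0.6 kcal/mol, within the rule's 0.8 kcal/mol; the hydroxymethyl member stays the lower member, in the gas phase and in the conductor-like model of acetonitrile.

How often such an estimate holds was counted on some computed cases of the class; for further cases it may hold less often.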